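How far along its path does the saddle point of this step lie, and does the step go with the rest of its class?

Let us begin at the reactant end of the path, before any bond has started to change, and read the reaction as drawn: `COC[C:10](=[C:5]=[O:9])[C:7](C)=[O:8].[CH2:2]=[O:4]>>COC[C:10]1=[C:7](C)[O:8][CH2:2][O:4][C:5]1=[O:9]`. The step drawn here, read from left to right, is a [4+2] cycloaddition of an alpha-oxoketene with a carbonyl compound to a 1,3-dioxin-4-one.

Take the two molecules one at a time. One partner is `COC[C:10](=[C:5]=[O:9])[C:7](C)=[O:8]`. The atom to hold on to here is C10, which has three neighbours. It is double-bonded to C5, and C5 is double-bonded in turn to O9: that run of atoms is the ketene unit. C10 also has a single bond to C7, and C7 is double-bonded to O8 and carries a methyl group: that is the ketone carbonyl, the oxo part of the name. The third neighbour of C10 is a methoxymethyl group, a methylene carbon bearing an ether oxygen, which bears a methyl group. The other partner is `[CH2:2]=[O:4]`, formaldehyde: C2 is double-bonded to O4 and carries two hydrogens.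

Now read across to the product, `COC[C:10]1=[C:7](C)[O:8][CH2:2][O:4][C:5]1=[O:9]`. Two bonds form. O8-C2 joins the ketone oxygen to the formaldehyde carbon, and C5-O4 joins the ketene carbon to the formaldehyde oxygen. No pair of atoms joined at the start comes apart. Walk round the product and the ring runs through C10, C7, O8, C2, O4 and C5, six atoms in all.

Around that ring the drawn bonds shift. C7-C10 rises to a double bond. O8-C7 drops to a single bond, C10-C5 drops to a single bond, and C2-O4 drops to a single bond. C5 still carries O9 as a carbonyl oxygen, and O4 is its ester oxygen in the product.

What stands at the reacting atoms? C7 keeps its methyl group and C10 keeps its methoxymethyl group, so the ring double bond of the product carries one substituent at each end. C2 keeps its two hydrogens and becomes a methylene between O8 and O4. C5 bears no group beyond O9 and its two ring neighbours. O8 and O4 carry no substituent at all. All of this is one step, and the path from its saddle point runs down to both ends.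

How far a bond has come means the share that it has made of its change in Wiberg bond order between the path's two ends; energies are electronic, at B3LYP-D3(BJ)/def2-SVP, in the gas phase, counted from the complex of the two partners. This step's barrier is 5.8 kcal/mol and its reaction energy -30.6 kcal/mol. At the saddle point O8-C2 measures 2.15 Å (bond order 0.19) and C5-O4 measures 2.15 Å (bond order 0.17). At the saddle point the two forming bonds have come 17% of their way on the mean; its class, 179 steps computed alike, has a median of 23%, with eight of ten from 17% to 31%: this step lies at the lower edge of that span, within a point of its end. These steps split at their median reaction energy, -23.6 kcal/mol: the more downhill half has its saddle points at a median of 21%, the other half at 26%: in this class the bonds have come less far at the saddle points of the more downhill steps; this step is of the more downhill half. Beside two other classes computed alike, from the most downhill on, each with its median reaction energy and the median of how far the bonds have come at its saddle points: a 1,3-dipolar cycloaddition of an azimine to an alkyne, 417 steps: -50.3 kcal/mol, 30%; this step's class, 179 steps: -23.6 kcal/mol, 23%; a [2+2] cycloreversion of a cyclobutanone to a ketene and an alkene, 35 steps: +22.7 kcal/mol, 52%. A next step of this step's class has 8 points to allow for around the class's median: eight of ten or more of its steps keep within that; less far the more downhill that next step is.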